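Start with what is attached where. In the diene `CS(=O)(=O)[C:3]([CH:8]=[CH2:5])=[CH2:1]` the methylsulfonyl group sits on C3, an inner carbon of the four-carbon chain, and the two chain ends C1 and C5 are plain methylene groups. In the alkene `N#C/[CH:4]=[CH:2]\C#N` each of the carbons C4 and C2 carries one cyano group, and the two cyano groups stand on the same side of the double bond. Ring closure needs two new bonds, C5-C4 and C1-C2. In the drawn product `CS(=O)(=O)[C:3]1=[CH:8][CH2:5][C@H:4](C#N)[C@H:2](C#N)[CH2:1]1` the C8-C3 bond rises to a double bond, the C1-C3, C5-C8 and C2-C4 bonds drop to single bonds, and the two cyano-bearing carbons are neighbours in the ring. The reacting atoms form a ring of six at the transition state, and the approach is endo.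

From the structures alone, the forecaster reasoned that the two partners pair poorly. It thought the two cyano groups should make the alkene eager for electrons, but it reasoned that the sulfonyl group on the diene would pull electrons as well and would weaken the usual push and pull. The forecaster expected a further small cost for turning the diene into the shape needed for closure. It guessed that the endo arrangement would give some stabilisation back. For the reaction energy, the forecaster reasoned that trading two pi bonds for two sigma bonds should release plenty of energy, and it thought that the substituents would change this little.

How high is the climb? A convention comes ahead of any value: barriers are counted from the separated molecules; unless something else is named they are given in electronic energy, in the gas phase, at ωB97M-V/def2-TZVP//B3LYP-D3(BJ)/def2-SVP. For this saddle point the calculation finds a barrier in electronic energy above the separated molecules at ωB97M-V/def2-TZVP//B3LYP-D3(BJ)/def2-SVP in the gas phase that comes to 15.5 kcal/mol. On the height of the climb, the blind forecast of 20.0 kcal/mol for the barrier in electronic energy above the separated molecules at ωB97M-V/def2-TZVP//B3LYP-D3(BJ)/def2-SVP in the gas phase came out 4.5 kcal/mol too high.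

The same saddle point carries other values as well: on the geometries optimised at B3LYP-D3(BJ)/def2-SVP, the saddle point's and those of the minima on both sides, the barrier in electronic energy above the separated molecules in the gas phase comes to 9.2 kcal/mol at B3LYP-D3(BJ)/def2-SVP, 20.1 kcal/mol at B3LYP/6-31G(d), 8.3 kcal/mol at B3LYP-D3(BJ)/6-31G(d), 16.4 kcal/mol at ωB97X-D/def2-TZVP and 15.5 kcal/mol at ωB97M-V/def2-TZVP. Each of these can be set against the geometry's own level. In electronic energy in the gas phase, the change from B3LYP-D3(BJ)/def2-SVP to B3LYP/6-31G(d)//B3LYP-D3(BJ)/def2-SVP raises the barrier, counted from the separated molecules, by 11.0 kcal/mol. With the dispersion-corrected variant of that small basis, in electronic energy in the gas phase, the change from B3LYP-D3(BJ)/def2-SVP to B3LYP-D3(BJ)/6-31G(d)//B3LYP-D3(BJ)/def2-SVP moves the barrier, counted from the separated molecules, by 0.9 kcal/mol, which counts as about the same. In electronic energy in the gas phase, the change from B3LYP-D3(BJ)/def2-SVP to ωB97X-D/def2-TZVP//B3LYP-D3(BJ)/def2-SVP raises the barrier, counted from the separated molecules, by 7.3 kcal/mol.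

What remains is the energy of the whole reaction, for which the computed result is a reaction energy in electronic energy between the separate, relaxed molecules of the two sides at ωB97M-V/def2-TZVP//B3LYP-D3(BJ)/def2-SVP in the gas phase that comes to -51.9 kcal/mol. The blind forecast of -38.0 kcal/mol for the reaction energy in electronic energy between the separate, relaxed molecules of the two sides at ωB97M-V/def2-TZVP//B3LYP-D3(BJ)/def2-SVP in the gas phase came out 13.9 kcal/mol too high.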